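Groups first, in `CC(=O)[CH:8]=[N+:5]=[N-:7].CCC/[CH:2]=[CH:1]/C>>CCC[C@@H:2]1[C@@H:8](C(C)=O)[N:5]=[N:7][C@H:1]1C`: an acetyl group sits on C8, the diazo carbon, which also carries one hydrogen. C8 is bonded to N5, and N5 to the end nitrogen N7. On the alkene, C2 bears a propyl group and C1 a methyl group, and each of the two carbons has one hydrogen.

The step drawn here, read from left to right, is a 1,3-dipolar cycloaddition of a diazo compound to an alkene.

Two bonds must form, C8-C2 and N7-C1. C8-C2 joins the carbons carrying the acetyl and propyl groups; N7-C1 joins the end nitrogen to the carbon carrying the methyl group. C8-N5 drops to a single bond, and C2-C1 drops to a single bond.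

The saddle point and the minima on both sides were optimised at B3LYP-D3(BJ)/def2-SVP, and every other level in these notes is a single point on those geometries. At the saddle point the reacting atoms form a ring of five atoms; the acetyl group is s-trans, its oxygen on the side of its bond to C8 away from the double bond C8-N5.

Open questions for my notes: how high is the barrier, what is the reaction energy, how far do these numbers differ from level to level, and which way does each shift go?

Unless something else is named, barriers are counted from the separated molecules and given in electronic energy, in the gas phase, at B3LYP-D3(BJ)/def2-SVP. The calculation gives a 16.1 kcal/mol barrier above the separated molecules, in electronic energy at B3LYP-D3(BJ)/def2-SVP in the gas phase. For the step as a whole it has a reaction energy of -28.1 kcal/mol between the separate, relaxed molecules of the two sides, in electronic energy at B3LYP-D3(BJ)/def2-SVP in the gas phase.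

Now one functional across three basis sets. On the first basis set the saddle point sits at an 18.1 kcal/mol barrier above the separated molecules, in electronic energy at M06-2X/6-31G(d)//B3LYP-D3(BJ)/def2-SVP in the gas phase. The step itself carries a reaction energy of -36.6 kcal/mol between the separate, relaxed molecules of the two sides, in electronic energy at M06-2X/6-31G(d)//B3LYP-D3(BJ)/def2-SVP in the gas phase. Set against B3LYP-D3(BJ)/def2-SVP, M06-2X/6-31G(d)//B3LYP-D3(BJ)/def2-SVP raises the barrier, counted from the separated molecules, by 2.0 kcal/mol; both barriers are in electronic energy in the gas phase.

Same functional, second basis set: here the step has a 19.2 kcal/mol barrier above the separated molecules, in electronic energy at M06-2X/6-311+G(d,p)//B3LYP-D3(BJ)/def2-SVP in the gas phase. Between the two sides lies a reaction energy of -32.8 kcal/mol between the separate, relaxed molecules of the two sides, in electronic energy at M06-2X/6-311+G(d,p)//B3LYP-D3(BJ)/def2-SVP in the gas phase. Set against B3LYP-D3(BJ)/def2-SVP, M06-2X/6-311+G(d,p)//B3LYP-D3(BJ)/def2-SVP raises the barrier, counted from the separated molecules, by 3.1 kcal/mol; both barriers are in electronic energy in the gas phase.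

The third basis set brings a 22.1 kcal/mol barrier above the separated molecules, in electronic energy at M06-2X/def2-TZVP//B3LYP-D3(BJ)/def2-SVP in the gas phase. For the two sides it brings a reaction energy of -29.1 kcal/mol between the separate, relaxed molecules of the two sides, in electronic energy at M06-2X/def2-TZVP//B3LYP-D3(BJ)/def2-SVP in the gas phase. Set against B3LYP-D3(BJ)/def2-SVP, M06-2X/def2-TZVP//B3LYP-D3(BJ)/def2-SVP raises the barrier, counted from the separated molecules, by 6.0 kcal/mol; both barriers are in electronic energy in the gas phase.

Next a different functional, on the second basis set again, which yields a 19.6 kcal/mol barrier above the separated molecules, in electronic energy at ωB97X-D/6-311+G(d,p)//B3LYP-D3(BJ)/def2-SVP in the gas phase. The step itself carries a reaction energy of -34.0 kcal/mol between the separate, relaxed molecules of the two sides, in electronic energy at ωB97X-D/6-311+G(d,p)//B3LYP-D3(BJ)/def2-SVP in the gas phase. Set against B3LYP-D3(BJ)/def2-SVP, ωB97X-D/6-311+G(d,p)//B3LYP-D3(BJ)/def2-SVP raises the barrier, counted from the separated molecules, by 3.5 kcal/mol; both barriers are in electronic energy in the gas phase.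

The final functional, on the third basis set again, yields a 17.8 kcal/mol barrier above the separated molecules, in electronic energy at PBE0-D3(BJ)/def2-TZVP//B3LYP-D3(BJ)/def2-SVP in the gas phase. Between the two sides lies a reaction energy of -32.0 kcal/mol between the separate, relaxed molecules of the two sides, in electronic energy at PBE0-D3(BJ)/def2-TZVP//B3LYP-D3(BJ)/def2-SVP in the gas phase. Set against B3LYP-D3(BJ)/def2-SVP, PBE0-D3(BJ)/def2-TZVP//B3LYP-D3(BJ)/def2-SVP raises the barrier, counted from the separated molecules, by 1.7 kcal/mol; both barriers are in electronic energy in the gas phase.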